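`C/[N:7]=[C:5](\CC#N)[O:8][c:9]1ccccc1>>C[N:7]([C:5](CC#N)=[O:8])[c:9]1ccccc1`

`C/[N:7]=[C:5](\c1ccc(C#N)cc1)[O:8][c:9]1ccccc1>>C[N:7]([C:5](c1ccc(C#N)cc1)=[O:8])[c:9]1ccccc1`

Read from left to right, both reactions drawn here are of one class: each is a Chapman rearrangement.

The one change between the two structures is the group on C5: the cyanomethyl member carries a cyanomethyl group there, the 4-cyanophenyl member a 4-cyanophenyl group. In the cyanomethyl member, a methylene carbon joins C5 to the cyano group. In the 4-cyanophenyl member, a benzene ring makes that link, with the cyano group on the ring carbon opposite the one bonded to C5.

The rest of the drawing is shared. Each reactant is a phenyl imidate: C5 holds a double bond to N7, which carries a methyl group, and a single bond to O8, which is bonded to C9 of an unsubstituted phenyl ring. In both reactions the C9-N7 bond forms and the C9-O8 bond breaks, so the phenyl ring ends up on N7. In the same step C5-N7 drops to a single bond and O8-C5 rises to a double bond.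

The changed group is bonded directly to C5, an atom that keeps its three neighbours while its bonds to O8 and N7 change order. The bond from C5 to that group is drawn alike on both sides, and so is the cyano group of each member. Each product is an amide: C5 bears O8 as its carbonyl oxygen and is bonded to N7, which carries the methyl group and the phenyl ring.

The energies at both levels rest on the geometries optimised at B3LYP-D3(BJ)/def2-SVP; every barrier below is an electronic energy in the gas phase; two barriers that lie 1.0 kcal/mol or less apart count as too close to call; either member's barrier starts from the reactant at its lowest located minimum.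

At B3LYP/def2-SVP, the cyanomethyl member has a barrier of 42.7 kcal/mol and the 4-cyanophenyl member one of 40.3 kcal/mol: the 4-cyanophenyl member has the lower barrier, by 2.4 kcal/mol.

At B3LYP-D3(BJ)/def2-SVP one finds a barrier of 42.5 kcal/mol for the cyanomethyl member and of 40.5 kcal/mol for the 4-cyanophenyl member: the two lie 2.0 kcal/mol apart, and the 4-cyanophenyl member has the lower barrier.

From B3LYP/def2-SVP to B3LYP-D3(BJ)/def2-SVP the cyanomethyl member's barrier moves by -0.2 kcal/mol and the 4-cyanophenyl member's by +0.2 kcal/mol; taken as the 4-cyanophenyl member's barrier less the cyanomethyl member's, the gap is -2.4 kcal/mol at B3LYP/def2-SVP and -2.0 kcal/mol at B3LYP-D3(BJ)/def2-SVP, a move of 0.4 kcal/mol.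

With 178 pairs of 132 reactions of this class counted, barriers move by 0.2 kcal/mol in the median, gaps by 0.2 kcal/mol, each taken without its sign; in eight of ten pairs the gap moves by 0.8 kcal/mol at most; 94 of the pairs have a gap that is called at B3LYP/def2-SVP: at B3LYP-D3(BJ)/def2-SVP the order is kept in 86 of these, turned round in none and too close to call in 8; this pair is among those counted.

Turning to a further pair of the class, the estimate of the gap at B3LYP-D3(BJ)/def2-SVP is the gap at B3LYP/def2-SVP, to within 0.8 kcal/mol in eight cases of ten; a barrier's own median move, 0.2 kcal/mol, does not exceed a gap's 0.2 kcal/mol; what is counted is what the change of level does to a pair's gap, not the error of either level.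

The gap of this pair moves by 0.4 kcal/mol, which lies within the 0.8 kcal/mol that covers eight cases of ten; the pair's order holds: the 4-cyanophenyl member has the lower barrier at B3LYP/def2-SVP and at B3LYP-D3(BJ)/def2-SVP.

How often such an estimate holds was counted on some computed cases of the class; for further cases it may hold less often.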